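`COC(OC)[C:6]1=[CH:8][C@@H:3](C)[N:4]=[N:5][CH2:2]1>>COC(OC)[C:6](/[CH:8]=[CH:3]\C)=[CH2:2].[N:4]#[N:5]`

`C[C@@H:3]1[CH:8]=[C:6](OC(F)(F)F)[CH2:2][N:5]=[N:4]1>>C/[CH:3]=[CH:8]\[C:6](OC(F)(F)F)=[CH2:2].[N:5]#[N:4]`

The two reactions shown share their class: either one, taken from left to right as drawn, is a retro-Diels-Alder loss of dinitrogen from a 3,6-dihydropyridazine to a diene.

Same in both: one six-membered ring on the left-hand side, and two molecules on the right-hand side, an open-chain diene and dinitrogen. The ring runs C2, N5, N4, C3, C8, C6 and back to C2, with double bonds at N5-N4 and C8-C6 and a methyl group on C3. Gone on the right-hand side are C3-N4 and C2-N5: both break, and N4 and N5 stand as a molecule of their own, with N5-N4 now a triple bond. C3-C8 rises to a double bond, C6-C2 rises to a double bond, and C8-C6 drops to a single bond. The diene chain reads C2, C6, C8, C3, with C2 as a methylene end.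

The one changed group sits on C6. The dimethoxymethyl member has a dimethoxymethyl group there, attached through its central carbon; the trifluoromethoxy member has a trifluoromethoxy group, attached through oxygen. On the left-hand side, C6 is a ring atom with changing bonds of its own, bonded directly to C2 and separated from C3 by C8. On the right-hand side, the group is on that same C6, now an inner diene carbon between C2 and C8.

The four numbers rest on the structures optimised in the gas phase; what is compared throughout is the electronic reaction energy at B3LYP-D3(BJ)/def2-SVP; two reaction energies within 1.0 kcal/mol of each other are too close to call; otherwise the more negative one is named as the lower; both reaction energies are defined alike: the difference between the separate, relaxed molecules of the two sides, with the left-hand side subtracted.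

In the gas phase, -28.3 kcal/mol is computed as the reaction energy of the dimethoxymethyl member, -31.4 kcal/mol as that of the trifluoromethoxy member: the trifluoromethoxy member is lower in reaction energy by 3.1 kcal/mol.

The dimethoxymethyl member has a reaction energy of -26.3 kcal/mol in a conductor-like polarizable continuum model of toluene, the trifluoromethoxy member one of -29.6 kcal/mol; the two differ by 3.3 kcal/mol, with the trifluoromethoxy member the lower.

The difference, the trifluoromethoxy member's reaction energy less the dimethoxymethyl member's, is what a formal exchange would cost or give: the trifluoromethoxy member's reaction forwards together with the dimethoxymethyl member's backwards.

From the gas phase to the conductor-like model of toluene, +2.0 kcal/mol is the shift of the dimethoxymethyl member's reaction energy and +1.8 kcal/mol that of the trifluoromethoxy member's; the difference reads -3.1 kcal/mol in the gas phase and -3.3 kcal/mol in the conductor-like model of toluene and so changes by 0.2 kcal/mol.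

For 315 counted pairs from 253 reactions of the class, by size, reaction energies shift by 1.7 kcal/mol in the median and differences change by 0.2 kcal/mol; eight in ten differences change by no more than 0.4 kcal/mol; a lower member can be named in the gas phase in 240 pairs: in the conductor-like model of toluene the same member is lower in 233, the other in none, and the call is too close in 7; this pair was itself counted for the class.

For one more pair from the class, no correction is applied: the difference in the gas phase is taken over in the conductor-like model of toluene, and eight times out of ten that misses by 0.4 kcal/mol or less; the ranking is kept in 233 of 240 ranked pairs; a difference changes by 0.2 kcal/mol in the median, a reaction energy on its own shifts by 1.7 kcal/mol: at least twice as much; the accuracy of the continuum model is not what these counts test.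

In this pair the difference changes by 0.2 kcal/mol, within the rule's 0.4 kcal/mol; in the gas phase as in the conductor-like model of toluene, the lower reaction energy belongs to the trifluoromethoxy member.

How often such an estimate holds was counted on some computed cases of the class; for further cases it may hold less often.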